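The 3-pyridyl member is drawn as `C[N+:7](C)([O-:3])[CH2:6]/[CH:5]=[CH:9]/c1cccnc1>>C[N:7](C)[O:3][C@H:9](c1cccnc1)[CH:5]=[CH2:6]`, and the cyclopropyl member as `C[N+:7](C)([O-:3])[CH2:6]/[CH:5]=[CH:9]/C1CC1>>C[N:7](C)[O:3][C@@H:9](C1CC1)[CH:5]=[CH2:6]`. Taken from left to right as drawn, each of the two reactions is a [2,3]-Meisenheimer rearrangement of an allylic amine oxide.

Both reactions share one reacting chain of five labelled atoms, O3, N7, C6, C5 and C9, connected in that sequence on the left-hand side. In each reactant, N7 bears two methyl groups and a formal positive charge, and it is bonded to O3, which bears a formal negative charge. The fourth bond of N7 is to the methylene carbon C6, C6 is bonded to C5, and C5 is double-bonded to C9. On the right-hand side of each reaction stands a molecule with no formal charges, in which N7 is bonded to O3 and O3 to C9. The new bond is C9-O3, and C6-N7 is lost. C5-C6 rises to a double bond, giving a terminal vinyl group, and C9-C5 drops to a single bond. C9 is drawn as a stereocentre in each product. The one group that is changed is a 3-pyridyl ring in the 3-pyridyl member and a cyclopropyl ring in the cyclopropyl member. On both sides of each reaction, this group sits directly on C9, an atom whose bonds change.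

Either member's reaction energy is a difference between the reactant and the product, each at its lowest located minimum: right-hand side less left-hand side; neither the kind of energy nor the level changes: each number is an electronic reaction energy at B3LYP-D3(BJ)/def2-SVP; reaction energies are ranked with their signs, the more negative being the lower, and not ranked at 1.0 kcal/mol or less apart; the same structures, those optimised in the gas phase, are used in both media. The 3-pyridyl member has a reaction energy of -13.6 kcal/mol in the gas phase, the cyclopropyl member one of -14.2 kcal/mol: too close to call, the difference being 0.6 kcal/mol. Taken in a conductor-like polarizable continuum model of toluene, the reaction energy is -9.6 kcal/mol in the 3-pyridyl member's case and -10.7 kcal/mol in the cyclopropyl member's: the cyclopropyl member is lower in reaction energy by 1.1 kcal/mol. The cyclopropyl member's reaction energy less the 3-pyridyl member's equals the energy of an exchange on paper, in which the cyclopropyl member's reaction runs forwards and the 3-pyridyl member's backwards. The shifts from the gas phase to the conductor-like model of toluene are +4.0 kcal/mol (the 3-pyridyl member) and +3.5 kcal/mol (the cyclopropyl member); with its sign, the difference is -0.6 kcal/mol before and -1.1 kcal/mol after the change, 0.5 kcal/mol apart. For 128 counted pairs from 81 reactions of the class, by size, reaction energies shift by 3.6 kcal/mol in the median and differences change by 0.4 kcal/mol; eight in ten differences change by no more than 0.7 kcal/mol; a lower member can be named in the gas phase in 81 pairs: in the conductor-like model of toluene the same member is lower in 77, the other in none, and the call is too close in 4; this pair was itself counted for the class. For one more pair from the class, the difference in the gas phase serves as the estimate in the conductor-like model of toluene, to within 0.7 kcal/mol eight times out of ten; the ranking is kept in 77 of 81 ranked pairs; a difference changes by 0.4 kcal/mol in the median, a reaction energy on its own shifts by 3.6 kcal/mol: at least twice as much; whether the continuum model is right in itself, these counts do not say. The rule, applied to this pair, misses by 0.5 kcal/mol, within the 0.7 kcal/mol allowed; and a ranking is possible in the conductor-like model of toluene (the cyclopropyl member lower) but not in the gas phase.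

How often such an estimate holds was counted on some computed cases of the class; for further cases it may hold less often.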